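Question: how does the four-membered ring of `CO[C@H:2]1[CH2:6][N:4](C)[C:9]1=O` come apart into `C=COC` and `CN=C=O`, how high is the barrier, and what does the transition state look like?

The forecaster thought at once of a ring that opens in a single event, with nothing added and nothing transferred. As drawn, C2 carries the methoxy group, C9 is the carbonyl carbon, N4 bears a methyl group, and C6 is the methylene member of the ring. C2-C9 breaks and C6-N4 breaks. C2-C6 rises to a double bond in the enol ether, and N4-C9 rises to a double bond in the isocyanate.

The forecaster reasoned that the substituents would decide which of the two breaking bonds stretches further. It reasoned that the oxygen lone pair of the methoxy group could support positive charge growing on C2. It thought that the carbonyl group and the lone pair of N4 could support negative charge on C9, but it was mistaken about the lone pair, which is a pi donor and not an acceptor. The forecaster concluded that C2-C9 would be the longer of the two breaking bonds at the saddle point, and that C6-N4 would be stretched by a smaller amount. The forecaster argued that N4 would still need its bond to C6 until the pi system of the isocyanate had developed. On the energy, the forecaster judged that breaking two sigma bonds of a saturated ring in one step should be costly, and that the relief of opening the small ring, the strongly bound isocyanate and the methoxy group on C2 should bring the cost down. With one bond far stretched and the other only partly, the forecaster expected a central transition state.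

Now the calculation, beginning with geometry. In the optimised reactant the ring has a C2-C9 distance of 1.56 Å at the reactant end of the path and a C6-N4 distance of 1.46 Å. The saddle point, identified by a single imaginary frequency of 499i cm-1, shows a C2-C9 distance of 1.75 Å at the transition state. For this carbon-carbon bond, the forecast of 2.35 Å for C2-C9 was 0.60 Å too long. The other breaking bond comes out with a C6-N4 distance of 2.27 Å. The forecast of 1.95 Å for C6-N4 was 0.32 Å too short.

How far has each bond come? A word on definitions: the charges are IAO charges and the bond orders are of Wiberg's kind, in the IAO basis, at B3LYP-D3(BJ)/def2-SVP. By this count C2-C9 has made 35% of its change in bond order at the transition state, and C6-N4 has made 70% of its change in bond order. In the bond orders themselves, the bond order of C6-N4 at the transition state, 0.29, is smaller than that of C2-C9, 0.58. The other two ring bonds show a C2-C6 bond order of 1.23 at the transition state and an N4-C9 bond order of 1.43. Nitrogen goes from N4 with a charge of -0.18 e at the reactant end of the path to N4 with a charge of -0.39 e at the transition state. As for the sequence, along the path C6-N4 changes before C2-C9, and along the path the bonds change in one stage. For the pair as a whole, on average the two breaking bonds stand at 52% of their change in bond order at the transition state. On the position of the saddle point along the path, the blind forecast that the transition state would be central holds: the saddle point is central.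

What remains is the height. The convention for the energies: what follows is electronic energy with zero-point energy at ωB97M-V/def2-TZVP on geometries from B3LYP-D3(BJ)/def2-SVP in the gas phase wherever nothing else is named, with each barrier counted from the minimum at the reactant end of the path. For the step as a whole the calculation gives a reaction energy of 5.5 kcal/mol in electronic energy with zero-point energy between the minima at the two ends of the path at ωB97M-V/def2-TZVP//B3LYP-D3(BJ)/def2-SVP in the gas phase. The climb to the saddle point is a barrier in electronic energy with zero-point energy above the minimum at the reactant end of the path at ωB97M-V/def2-TZVP//B3LYP-D3(BJ)/def2-SVP in the gas phase that comes to 56.6 kcal/mol. Set against this value, the blind forecast of 36.0 kcal/mol for the barrier in electronic energy with zero-point energy above the minimum at the reactant end of the path at ωB97M-V/def2-TZVP//B3LYP-D3(BJ)/def2-SVP in the gas phase was 20.6 kcal/mol too low.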